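Bonds to make in `Cl[C:6]#[N+:2][O-:8].C[C:1](C)=[N:4]CC#N>>C[C:1]1(C)[O:8][N:2]=[C:6](Cl)[N:4]1CC#N`: C6-N4 and O8-C1.

As drawn, from left to right, this step is a 1,3-dipolar cycloaddition of a nitrile oxide to an imine.

Break list: empty, since no atom leaves its partner here; the drawing just gives up one line in each of two multiple bonds. Left side, the nitrile oxide: a three-atom chain of C6, N2 and O8, with a chlorine on C6. C6-N2 is drawn as a triple bond, N2 carries the formal plus charge and O8 the formal minus. Also on the left, the imine: its N4-C1 double bond has two methyl groups on C1 and a cyanomethyl group on N4, that is, a methylene carrying the cyano group. Right side: one neutral molecule, a five-membered ring running C1, O8, N2, C6, N4 and back to C1, so three heteroatoms and two carbons. N4-C1 drops to a single bond. C6-N2 is drawn as a double bond, the one double bond of the ring. N2 and O8 carry no formal charge on this side. C1 ends up with four single bonds, to O8, N4 and its two methyl groups. N4 ends up bonded to C1, C6 and the methylene of its side chain.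

Both levels are run on one set of geometries, from B3LYP-D3(BJ)/def2-SVP; electronic energies in the gas phase are used throughout; a reaction energy is the difference between the separate, relaxed molecules of the two sides. The reaction energy of this step is -42.8 kcal/mol at B3LYP/def2-SVP, -50.4 kcal/mol at B3LYP-D3(BJ)/def2-SVP; the shift is -7.6 kcal/mol. Over 74 counted steps of this class, the shift has its median at -7.3 kcal/mol; -8.3 kcal/mol to -5.7 kcal/mol holds eight of ten; among those counted, this step lies inside that span. As to a further step of the class, take 7.3 kcal/mol off its reaction energy at B3LYP/def2-SVP to estimate the one at B3LYP-D3(BJ)/def2-SVP, give or take 1.6 kcal/mol, as far as that span reaches from the median; such a margin covers the move from one level to the other and says nothing of the error left at the second. This step by the rule: -42.8 kcal/mol less 7.3 kcal/mol comes to -50.1 kcal/mol, against -50.4 kcal/mol at B3LYP-D3(BJ)/def2-SVP, a gap of 0.3 kcal/mol, inside the margin.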